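A: The step as drawn is `O([CH2:8]CC)c1c(C(=O)NC(=O)NC2CCCCC2)cccc1.c1ccc2C(=O)[N:7]([O:3])C(=O)c2c1>>C1C(CCCC1)NC(NC(c1c(O[CH:8]CC)cccc1)=O)=O.c1c2C([N:7](C(=O)c2ccc1)[OH:3])=O`.

B: What can be read off those structures?

A: In the substrate, C8 is the carbon of the propyl chain that is bonded to the ether oxygen on the ring, and it carries H8. In the phthalimide oxyl, O3 sits on N7. The C8-H8 bond breaks and the H8-O3 bond forms.

Read left to right, the step is a hydrogen atom transfer to the phthalimide N-oxyl radical.

B: What did the forecaster make of it?

A: The forecaster had the structures, the bonds that change, the method and the questions, but no number. It reasoned that the electrophilic oxyl would draw density from the C8-H8 bond in a polar transition state. It thought the lone pair on the ether oxygen would stabilise the developing radical at C8. It judged this activation to be only moderate, because that lone pair would be partly delocalised into the ring.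

B: And the geometry of the saddle point?

A: The forecaster reasoned that the new oxygen-hydrogen bond would be weaker than the carbon-hydrogen bond lost. It expected a somewhat product-like transition state, with C8-H8 stretched and H8 closer to O3 than to C8. The forecaster pictured both distances as short in a nearly collinear transfer.

B: And the height?

A: The forecaster thought abstraction by this oxyl from an activated ether position would be slow but feasible. It assumed that the two partners would stabilise each other in contact, and that some of this would be lost at the saddle point. It expected that loss to raise the barrier a little.

B: Now the calculation. On what terms?

A: The zero is the partners' complex, in gas-phase electronic energy. The neural network potential OrbMol v2 supplied both energies and geometries. The potential was trained to match ωB97M-V with def2-TZVPD. A small network taught on similar steps at the potential's target DFT level corrected the electronic energies.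

B: What about C8-H8?

A: The reactant side has C8-H8 measuring 1.09 Å at the path's start. The saddle point has C8-H8 at 1.35 Å in the transition state, and the forecast of 1.32 Å for C8-H8 proved 0.03 Å too short.

B: And the partner bond at that saddle point?

A: The optimised structure shows an H8-O3 separation of 1.20 Å at the saddle, and the forecast of 1.21 Å for H8-O3 turned out 0.01 Å too long. The product side has H8-O3 measuring 0.98 Å at the product end.

B: N7-O3 is drawn single on both sides. What do its lengths say?

A: The reactant side has N7-O3 measuring 1.25 Å at the path's start, the saddle point N7-O3 measuring 1.33 Å at the saddle and the product side N7-O3 measuring 1.36 Å at the product end.

B: Then the energies.

A: The step carries a 15.5 kcal/mol reaction energy, from start to end of the path, with the products together as one complex. For its height, the computation yields a 24.8 kcal/mol barrier, and the blind forecast of 16.0 kcal/mol for the barrier turned out 8.8 kcal/mol too low. The start is one located arrangement of the partners, in one conformer, which need not be the lowest. Zero-point energy is not part of the electronic energies, and a hydrogen moves in this step. Not drawn is a hydrogen bond at all three points, from a hydrogen on nitrogen that stays on its atom to a carbonyl oxygen (two bonds from N7).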